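The 4-fluorophenyl member: `Fc1ccc([C@H:6]2[CH:2]=[CH:9][S:3]2)cc1>>Fc1ccc(/[CH:6]=[CH:2]/[CH:9]=[S:3])cc1`

The isobutyl member: `CC(C)C[C@@H:6]1[CH:2]=[CH:9][S:3]1>>CC(C)C/[CH:6]=[CH:2]/[CH:9]=[S:3]`

Read from left to right, both reactions drawn here are of one class: each is a four-electron ring opening of a 2H-thiete.

One group is all that separates the two structures: C6 carries a 4-fluorophenyl ring in the 4-fluorophenyl member and an isobutyl chain in the isobutyl member. Each reactant is a four-membered ring of one sulfur and three carbons. Going round that ring, S3 is bonded to C6, C6 to C2, C2 is double-bonded to C9, and C9 is bonded back to S3. C6 also bears one hydrogen. The bond changes are the same in both reactions. S3-C6 breaks, which opens the ring, and no bond forms between atoms that were apart. Around the rest of the ring, C2-C6 rises to a double bond, C9-C2 drops to a single bond, and S3-C9 rises to a double bond. The changed group sits directly on C6, an atom of the bond that breaks. Each product is an open-chain thioaldehyde: S3 is double-bonded to C9 at one end of the chain, C9 is joined to C2, C2 is double-bonded to C6, and C6 holds the group at the other end.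

Gaps of 1.0 kcal/mol or less are left uncalled; all barriers here are electronic energies from one level, B3LYP-D3(BJ)/def2-SVP; both media use one set of geometries, optimised in the gas phase; either member's barrier starts from the reactant at its lowest located minimum. In the gas phase one finds a barrier of 14.0 kcal/mol for the 4-fluorophenyl member and of 20.8 kcal/mol for the isobutyl member; the 4-fluorophenyl member's is the lower by 6.8 kcal/mol. In a conductor-like polarizable continuum model of toluene, the 4-fluorophenyl member has a barrier of 13.1 kcal/mol and the isobutyl member one of 20.0 kcal/mol; the 4-fluorophenyl member's is the lower by 6.9 kcal/mol. With the change of medium the 4-fluorophenyl member's barrier moves by -0.9 kcal/mol and the isobutyl member's by -0.8 kcal/mol: the gap (the isobutyl member's barrier less the 4-fluorophenyl member's) goes from +6.8 kcal/mol to +6.9 kcal/mol and so moves by 0.1 kcal/mol. Taking the counted pairs of the class together, 114 pairs of 91 reactions, a single barrier moves by a median of 0.6 kcal/mol, the gap of a pair by a median of 0.2 kcal/mol, signs left aside; eight of ten gaps stay within 0.5 kcal/mol; counted over the 72 pairs whose gap is called in the gas phase: the same order in the conductor-like model of toluene in 69, the other order in none, too close to call in 3; the count takes in this pair too. When a further pair of the class is taken up, take the gap in the gas phase as the estimate of the gap in the conductor-like model of toluene, usually to within 0.5 kcal/mol; against a gap's 0.2 kcal/mol, a barrier's own median move is 0.6 kcal/mol: twice as much or more; the 0.5 kcal/mol comes from the spread of the gaps' moves and says nothing of the error of the continuum model. Here the gap moves by 0.1 kcal/mol, which is within the allowance of 0.5 kcal/mol; the 4-fluorophenyl member has the lower barrier in the gas phase and in the conductor-like model of toluene alike: the order holds.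

How often such an estimate holds was counted on some computed cases of the class; for further cases it may hold less often.

The gas-phase barriers are better taken from ωB97M-V/def2-TZVP, which on the same geometries gives 21.6 kcal/mol for the 4-fluorophenyl member and 26.5 kcal/mol for the isobutyl member.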